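Start with what the forecaster had in front of it, and what it lacked. You see the same drawing it saw: `c1c(ccc(C(n2c(c(Cc3nonc3[O-:8])c3cc(ccc23)OC)C)=O)c1)Cl.[Br:7][CH2:3]C=C>>n1onc(c1Cc1c2cc(OC)ccc2n(C(=O)c2ccc(Cl)cc2)c1C)[O:8][CH2:3]C=C.[Br-:7]`. It had the structures, the bonds that change, the level and the medium, and it had no number of the calculation. In kind, the step is a substitution of halide by an aryloxide. Read the drawing with me. O8 bears the negative charge of the substrate. Br7 is bonded to C3 in the allyl bromide, and C3 is bonded to the vinyl group. O8-C3 forms and C3-Br7 breaks.

How high should the barrier be? The forecaster reasoned that O8 would attack C3 from behind as bromide left on the opposite side. It thought the primary carbon would be open to attack and that the vinyl group would help. It judged the nucleophile only moderately strong, since its charge was spread into the ring. The forecaster expected the attraction between anion and partner to keep the electronic energy of the saddle point close to that of the separated partners. It reasoned that joining two species into one would add an entropy penalty, and that this penalty would set the barrier.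

What of the lengths? The forecaster reasoned that a weak nucleophile would need a somewhat closer approach than a hard, basic one. It expected O8-C3 to stand clearly beyond its product length. It expected C3-Br7 to stretch clearly from its reactant length.

Now to the calculation. A neural network potential named OrbMol v2 gave the coordinates and energies. Counting starts at the isolated molecules, in gas-phase free energy (low modes treated after Grimme, at 298 K and 1 atm), except where stated. How high is the climb? For this step the calculation returns a barrier that comes to 16.5 kcal/mol. The blind guess of 13.0 kcal/mol for the barrier proved 3.5 kcal/mol too low. The barrier is that of a single starting conformer.

Before you look at the bonds, fix the terms: GFN2-xTB gave both the charges and the Wiberg bond orders. What do the three reacting atoms look like? The optimised structure shows O8-C3-Br7 at 163° at the transition state. And the charge? The substrate has given up charge at the saddle point, and the allyl bromide has taken up charge at the saddle point.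

Take the forming bond. You can set O8-C3 at 1.45 Å at the end of the path beside O8-C3 at 2.09 Å in the transition structure. The forecast of 2.02 Å for O8-C3 lay 0.07 Å too short. The same bond shows a bond order of 0.28 for O8-C3.

And the breaking bond? Its computed values include a bond order of 0.50 for C3-Br7. Its lengths are C3-Br7 at 1.98 Å at the start of the path and C3-Br7 at 2.44 Å at the transition state. The forecast of 2.38 Å for C3-Br7 ended up 0.06 Å too short. The potential imitates ωB97M-V/def2-TZVPD.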